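Two bonds have to be made in `c1ccc([CH:6]=[N+:9]=[N-:4])cc1.c1coc([C:1]#[CH:8])c1>>c1ccc([C@H:6]2[N:9]=[N:4][C:1](c3ccco3)=[CH:8]2)cc1`: C6-C8 and N4-C1. C6 carries the phenyl ring and one hydrogen, N9 stands between C6 and N4, C8 is the terminal alkyne carbon with its hydrogen, and C1 carries the furan ring. On the way to the product, C6-N9 drops to a single bond and the triple bond C8-C1 drops to a double bond. The step drawn here, read from left to right, is a 1,3-dipolar cycloaddition of a diazo compound to an alkyne.

The saddle point, where the reacting atoms form a ring of five atoms, and the minima on both sides were optimised at B3LYP-D3(BJ)/def2-SVP; every other level here is a single point on those structures. How high is the barrier for this step, and what is its reaction energy? How far do the two numbers differ from level to level?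

What follows is electronic energy at B3LYP-D3(BJ)/def2-SVP in the gas phase, with each barrier counted from the separated molecules, wherever nothing else is named. The calculation finds a barrier of 10.7 kcal/mol at B3LYP-D3(BJ)/def2-SVP in the gas phase, in electronic energy, above the separated molecules. For the step as a whole, the same calculation has a reaction energy of -51.6 kcal/mol at B3LYP-D3(BJ)/def2-SVP in the gas phase, in electronic energy, between the separate, relaxed molecules of the two sides. Each shift named from here on is counted against this starting level.

A change of basis set comes next. Single points with the new basis set yield a barrier of 13.0 kcal/mol at B3LYP-D3(BJ)/def2-TZVP//B3LYP-D3(BJ)/def2-SVP in the gas phase, in electronic energy, above the separated molecules. In electronic energy in the gas phase, the change from B3LYP-D3(BJ)/def2-SVP to B3LYP-D3(BJ)/def2-TZVP//B3LYP-D3(BJ)/def2-SVP raises the barrier, counted from the separated molecules, by 2.3 kcal/mol. Beside it stands a reaction energy of -46.8 kcal/mol at B3LYP-D3(BJ)/def2-TZVP//B3LYP-D3(BJ)/def2-SVP in the gas phase, in electronic energy, between the separate, relaxed molecules of the two sides.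

A different functional on that same basis set is the next case. Here the calculation arrives at a barrier of 11.8 kcal/mol at PBE0-D3(BJ)/def2-TZVP//B3LYP-D3(BJ)/def2-SVP in the gas phase, in electronic energy, above the separated molecules. In electronic energy in the gas phase, the change from B3LYP-D3(BJ)/def2-SVP to PBE0-D3(BJ)/def2-TZVP//B3LYP-D3(BJ)/def2-SVP raises the barrier, counted from the separated molecules, by 1.1 kcal/mol. The step as a whole now comes to a reaction energy of -57.2 kcal/mol at PBE0-D3(BJ)/def2-TZVP//B3LYP-D3(BJ)/def2-SVP in the gas phase, in electronic energy, between the separate, relaxed molecules of the two sides.

One further functional on that basis set remains. The last single point puts forward a barrier of 16.3 kcal/mol at ωB97X-D/def2-TZVP//B3LYP-D3(BJ)/def2-SVP in the gas phase, in electronic energy, above the separated molecules. In electronic energy in the gas phase, the change from B3LYP-D3(BJ)/def2-SVP to ωB97X-D/def2-TZVP//B3LYP-D3(BJ)/def2-SVP raises the barrier, counted from the separated molecules, by 5.6 kcal/mol. Its counterpart for the whole step is a reaction energy of -53.7 kcal/mol at ωB97X-D/def2-TZVP//B3LYP-D3(BJ)/def2-SVP in the gas phase, in electronic energy, between the separate, relaxed molecules of the two sides.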